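The bonds to be made in `[CH:1]#[N+:2][S-:7].CN(C)[C:4]#[N:6]>>CN(C)[c:4]1[s:7][n:2][cH:1][n:6]1` are C1-N6 and S7-C4; no bond breaks, and C1-N2 and N6-C4 each drop to a double bond as the product is drawn. The step drawn here, read from left to right, is a 1,3-dipolar cycloaddition of a nitrile sulfide to a nitrile. The nitrile sulfide `[CH:1]#[N+:2][S-:7]` is a chain of three heavy atoms: C1, N2 and S7. C1 carries one hydrogen and is joined to N2 by a triple bond. N2 bears a formal positive charge and is joined to S7, which bears a formal negative charge. Neither N2 nor S7 carries any further group, so the hydrogen on C1 is the sole substituent of this molecule. The nitrile `CN(C)[C:4]#[N:6]` has its triple bond between C4 and N6. N6 is the terminal atom and bears nothing else. C4 carries a dimethylamino group, an amino nitrogen with two methyl groups, bonded directly to C4. That amino nitrogen takes no part in the bonds that change, and neither methyl group stands on a reacting atom. Each new bond joins one end of the nitrile sulfide to one end of the triple bond of the nitrile, so both triple bonds of the reactants are engaged. C1 bonds to N6, and S7 bonds to C4. The carbon with the hydrogen thus ends up attached to the nitrile nitrogen, and the sulfur ends up attached to the carbon with the dimethylamino group. The product `CN(C)[c:4]1[s:7][n:2][cH:1][n:6]1` holds a five-membered ring. Going round it, S7 is bonded to N2, N2 to C1, C1 to N6, N6 to C4 and C4 back to S7. C1 still carries its hydrogen, and C4 still carries the dimethylamino group. N2, N6 and S7 carry no substituent. The dimethylamino group therefore stands on a ring carbon flanked by S7 and N6. The formal charges on N2 and S7 are gone in the product as drawn, and the ring carries no formal charge. How far a bond has come means the share that it has made of its change in Wiberg bond order between the path's two ends; energies are electronic, at B3LYP-D3(BJ)/def2-SVP, in the gas phase, counted from the complex of the two partners. This step's barrier is 12.4 kcal/mol and its reaction energy -53.0 kcal/mol. The saddle point in numbers: C1-N6 1.91 Å (bond order 0.40) and S7-C4 3.03 Å (bond order 0.14). There the two forming bonds have come 21% of their way on the mean; in its class, 58 steps computed alike, the median is 20% and eight of ten lie between 17% and 22%: this step lies at the upper edge of that span, within a point of its end. Halved at the median of their reaction energies, -51.9 kcal/mol, these steps show a median of 18% at the saddle points of the more downhill half and of 21% in the other half: in this class the bonds have come less far at the saddle points of the more downhill steps; this step is of the more downhill half. Three classes computed alike, in the order of their median reaction energies, each with that median and with the median of how far the bonds have come at its saddle points: this step's class, 58 steps: -51.9 kcal/mol, 20%; a 1,3-dipolar cycloaddition of a nitrile sulfide to a carbonyl group, 60 steps: -23.5 kcal/mol, 32%; an ester pyrolysis (syn elimination of an acid from a carboxylic or carbonic ester), 217 steps: +8.8 kcal/mol, 53%. Within 3 points of the median of this step's class: there lie eight of ten or more of its steps, and so much a next step of the class has to allow for; less far the more downhill that next step is. At the more reliable ωB97M-V/def2-TZVP the median reaction energy for the 1,3-dipolar cycloaddition of a nitrile sulfide to a carbonyl group would be about -36 kcal/mol in place of -23.5 kcal/mol.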